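A: Start with the drawing, `C=[C:6]=[CH:1][O:8][CH:7](C)[CH3:5]`. C6 is the central carbon of an allene: a terminal methylene group on one side, C1 on the other. C1 carries one hydrogen and the ether oxygen O8. O8 is bonded to C7, the methine carbon of an isopropyl group, and C7 holds two methyl groups, one of them C5.

B: And the other end of the step?

A: `C=[C:6](/[CH:1]=[O+:8]\[CH-:7]C)[CH3:5]`. The methyl carbon C5 now sits on C6. C7 keeps one methyl group and its hydrogen and is drawn with a negative formal charge, O8 with a positive one.

B: So which bonds have to change?

A: C7-C5 breaks. C5-C6 forms. In the drawing, C1-C6 drops to a single bond, C1-O8 rises to a double bond, and the double bond to the terminal methylene group stays where it was.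

B: A methyl group leaves C7 and lands on C6, with O8 and C1 lying between the two carbons. How high is the saddle point for that, and on which geometries do the energies rest?

A: The convention comes ahead of any energy: barriers are counted from the minimum at the reactant end of the path; unless something else is named they are given in electronic energy, in the gas phase, at B3LYP-D3(BJ)/def2-SVP. The saddle point and the minima on both sides were optimised there, and every other level is a single point on those structures.

B: Then what does the geometry's own level give?

A: For the methyl shift the calculation finds a 71.2 kcal/mol barrier in electronic energy above the minimum at the reactant end of the path at B3LYP-D3(BJ)/def2-SVP in the gas phase. Across the step it has a 30.4 kcal/mol reaction energy in electronic energy between the minima at the two ends of the path at B3LYP-D3(BJ)/def2-SVP in the gas phase.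

B: How does the number look once the dispersion term is left out, basis set unchanged?

A: That single point yields a 72.5 kcal/mol barrier in electronic energy above the minimum at the reactant end of the path at B3LYP/def2-SVP//B3LYP-D3(BJ)/def2-SVP in the gas phase. As for the shift, in electronic energy in the gas phase, the change from B3LYP-D3(BJ)/def2-SVP to B3LYP/def2-SVP//B3LYP-D3(BJ)/def2-SVP raises the barrier, counted from the minimum at the reactant end of the path, by 1.4 kcal/mol. The step itself comes with a 30.9 kcal/mol reaction energy in electronic energy between the minima at the two ends of the path at B3LYP/def2-SVP//B3LYP-D3(BJ)/def2-SVP in the gas phase.

B: Next name in the row, then. What stands there?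

A: The computed value is a 74.3 kcal/mol barrier in electronic energy above the minimum at the reactant end of the path at M06-2X/def2-TZVP//B3LYP-D3(BJ)/def2-SVP in the gas phase. Against the geometry's own level, in electronic energy in the gas phase, the change from B3LYP-D3(BJ)/def2-SVP to M06-2X/def2-TZVP//B3LYP-D3(BJ)/def2-SVP raises the barrier, counted from the minimum at the reactant end of the path, by 3.1 kcal/mol. Between the end points this level has a 38.0 kcal/mol reaction energy in electronic energy between the minima at the two ends of the path at M06-2X/def2-TZVP//B3LYP-D3(BJ)/def2-SVP in the gas phase.

B: One level remains. What is the barrier, and what is the reaction energy?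

A: The step is assigned a 74.0 kcal/mol barrier in electronic energy above the minimum at the reactant end of the path at ωB97M-V/def2-TZVP//B3LYP-D3(BJ)/def2-SVP in the gas phase. Here, in electronic energy in the gas phase, the change from B3LYP-D3(BJ)/def2-SVP to ωB97M-V/def2-TZVP//B3LYP-D3(BJ)/def2-SVP raises the barrier, counted from the minimum at the reactant end of the path, by 2.8 kcal/mol. For reactant to product the same single points give a 40.8 kcal/mol reaction energy in electronic energy between the minima at the two ends of the path at ωB97M-V/def2-TZVP//B3LYP-D3(BJ)/def2-SVP in the gas phase.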